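One position varies here, so I start there. The carbon next to the aldehyde carbon is a methylene, and it carries a group. Four groups are tried on it: pentafluorophenyl, 3-pyridyl, 3,5-difluorophenyl and fluoro. I write one member out in full, the pentafluorophenyl one: `FC(F)(F)[C:2]([CH:3]=[CH2:4])=[CH2:5].Fc1c(F)c(F)c(C[CH:6]=[O:8])c(F)c1F>>Fc1c(F)c(F)c(C[C@@H:6]2[CH2:4][CH:3]=[C:2](C(F)(F)F)[CH2:5][O:8]2)c(F)c1F`.

Now I read the partners. The left one is the diene `[CH2:4]=[CH:3][C:2](=[CH2:5])C(F)(F)F`. It is a chain of four carbons, C5, C2, C3, C4, with double bonds at both ends and a trifluoromethyl group on C2. The right one is the aldehyde `[O:8]=[CH:6]Cc1c(F)c(F)c(F)c(F)c1F`, with C6 as its carbonyl carbon and O8 as its oxygen. All four members use this same diene. Only the aldehyde changes: `O=CCc1cccnc1`, `O=CCc1cc(F)cc(F)c1` and `O=CCF` are the other three.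

Next, what all members share. Two bonds form, and I name them. C4-C6 forms. C5-O8 forms. I follow the rest of the electrons around the ring. C6-O8 drops to a single bond. C4-C3 drops to a single bond, and so does C2-C5. C3-C2 rises to a double bond. I check this against the product `Fc1c(F)c(F)c(C[C@@H:6]2[CH2:4][CH:3]=[C:2](C(F)(F)F)[CH2:5][O:8]2)c(F)c1F`. Its ring runs C2, C3, C4, C6, O8, C5, with the double bond between C2 and C3. The labels are the same in every member. At the transition state of each member, the reacting atoms form a ring of six atoms.

Where does the varied group sit? C6 carries the methylene carbon, and the methylene carbon carries the group. The group stands on none of the reacting atoms. Its first atom is two bonds away from C6.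

I sort the members by what is drawn. Three of them put a six-membered ring on the methylene carbon: pentafluorophenyl, 3-pyridyl and 3,5-difluorophenyl. The fluoro member puts a single fluorine atom there. Among the three rings, two are benzene rings bearing fluorine, five fluorines in the pentafluorophenyl group and two in the 3,5-difluorophenyl group. The 3-pyridyl ring bears no fluorine. It has a nitrogen in the ring, with one ring carbon between that nitrogen and the carbon attached to the methylene.

So I have my questions. How high is the barrier in each member? Does a change two bonds from C6 show up in it? And which other quantity changes from member to member along with it?

I need energies now. For all that comes, unless the sentence names something else, read every energy as electronic energy at ωB97M-V/def2-TZVP on geometries from B3LYP-D3(BJ)/def2-SVP in the gas phase and every barrier as measured from the separated molecules.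

I take the pentafluorophenyl and 3-pyridyl rings as my opening pair, and the barrier in electronic energy above the separated molecules at ωB97M-V/def2-TZVP//B3LYP-D3(BJ)/def2-SVP in the gas phase for the pentafluorophenyl member, 21.3 kcal/mol, and that for the 3-pyridyl member, 21.8 kcal/mol, are about the same. Then I pair the remaining two, the 3,5-difluorophenyl ring and the lone fluorine, and the barrier in electronic energy above the separated molecules at ωB97M-V/def2-TZVP//B3LYP-D3(BJ)/def2-SVP in the gas phase for the 3,5-difluorophenyl member, 21.2 kcal/mol, and that for the fluoro member, 20.6 kcal/mol, are about the same. Across all four members the calculation has a range of 1.2 kcal/mol between the lowest and the highest value of the barrier in electronic energy above the separated molecules at ωB97M-V/def2-TZVP//B3LYP-D3(BJ)/def2-SVP in the gas phase in the series. A second spread belongs beside it, a range of 1.8 kcal/mol between the lowest and the highest value of the barrier in electronic energy above the separated molecules at B3LYP-D3(BJ)/def2-SVP in the gas phase in the series.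

Now the other quantities, one at a time. Does the reaction energy change along with the barrier? In rising order of the reaction energy in electronic energy between the separate, relaxed molecules of the two sides at ωB97M-V/def2-TZVP//B3LYP-D3(BJ)/def2-SVP in the gas phase: the fluoro member, -32.2 kcal/mol, and the 3-pyridyl member, -31.3 kcal/mol, and the pentafluorophenyl member, -31.3 kcal/mol, about the same; the 3,5-difluorophenyl member, -30.1 kcal/mol.

I move on to the atoms themselves. Here I fix one definition: by bond order is meant the Wiberg bond order in the IAO basis, by charge the IAO charge, at B3LYP-D3(BJ)/def2-SVP.

Where on the path does the saddle point stand? The transition state is central in all four members.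

How far apart are the atoms of the two new bonds at that point? I take C4 and C6 to begin with. In rising order of the length of C4-C6 at the transition state: the fluoro member, 2.06 Å, and the 3,5-difluorophenyl member, 2.07 Å, and the 3-pyridyl member, 2.07 Å, about the same; the pentafluorophenyl member, 2.12 Å. Then C5 and O8. In rising order of the length of C5-O8 at the transition state: the 3,5-difluorophenyl member, 1.96 Å, and the 3-pyridyl member, 1.96 Å, about the same; the fluoro member, 2.00 Å, and the pentafluorophenyl member, 2.00 Å, about the same.

One quantity remains, the charge. I look at the carbonyl carbon C6, two bonds from the group. The optimised structures of the opening pair carry a charge of 0.18 e on C6 at the transition state of the pentafluorophenyl member and a charge of 0.18 e on C6 at the transition state of the 3-pyridyl member. The other pair carries a charge of 0.18 e on C6 at the transition state of the 3,5-difluorophenyl member and a charge of 0.16 e on C6 at the transition state of the fluoro member.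

Then the oxygen, O8, in the same two pairs. The opening pair has a charge of -0.42 e on O8 at the transition state of the pentafluorophenyl member and a charge of -0.43 e on O8 at the transition state of the 3-pyridyl member. The second pair has a charge of -0.43 e on O8 at the transition state of the 3,5-difluorophenyl member and a charge of -0.43 e on O8 at the transition state of the fluoro member.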